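The forecaster could see the drawing of the reaction and the list of bonds that change, and it could see no number from any calculation. The reaction as drawn is `[H]/N=[C:7](/C)[C:8](=[O:6])[C:2](=C)C>>[O+:6]#[C-:8].[H]/N=[C:7](/C)[C:2](=C)C`.

On the left stands an open-chain ketone. Its carbonyl carbon C8 carries the oxygen O6 and sits between two carbons. One is C7, the imine carbon, which also bears a methyl group. The other is C2, which bears a methylene end and a methyl group. On the right stand carbon monoxide and `[H]/N=[C:7](/C)[C:2](=C)C`, a chain with one carbon fewer. The imine nitrogen keeps its hydrogen on both sides. Reading the drawing, C8-C7 and C8-C2 break, C7-C2 forms, and C8 leaves with O6.

The forecaster reasoned that this is a thermal loss of carbon monoxide from a ketone. It reasoned that two strong carbon-carbon single bonds must stretch in the same motion. The forecaster argued that the carbon monoxide fragment would be stabilised only once its triple bond was nearly complete. The forecaster judged such a step to be among the costliest open to a single molecule. The forecaster thought that the imine at C7 and the alkene at C2 could spread out the electron deficiency at the breaking ends, a mistake as far as their π bonds go, since those lie at right angles to the σ bonds that break. It expected the conjugated framework of the product to help as well. From these points the forecaster inferred one figure for the barrier.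

The forecaster pictured an uneven bridge, with C8 sliding out from between its two neighbours. C8-C2 should be the bond further on in breaking, the forecaster argued, in the mistaken belief that allyl-type stabilisation should be stronger on that side than on the imine side; C2 is vinylic, not allylic, and gets no such stabilisation. The new C7-C2 bond was expected to be only partly formed at the saddle point. The forecaster concluded that the saddle point would be central. It reasoned that much bond breaking would be done by then, with the new bond and the carbon-oxygen triple bond still incomplete.

Now for the height of the climb. For the energies, unless something else is named, an energy here is an electronic energy at M06-2X/def2-TZVP on geometries from B3LYP-D3(BJ)/def2-SVP in the gas phase, and a barrier is counted from the minimum at the reactant end of the path. The calculation gives a 74.9 kcal/mol barrier in electronic energy above the minimum at the reactant end of the path at M06-2X/def2-TZVP//B3LYP-D3(BJ)/def2-SVP in the gas phase. The blind forecast of 58.0 kcal/mol for the barrier in electronic energy above the minimum at the reactant end of the path at M06-2X/def2-TZVP//B3LYP-D3(BJ)/def2-SVP in the gas phase came out 16.9 kcal/mol too low. Next comes a reaction energy of -1.4 kcal/mol in electronic energy between the minima at the two ends of the path at M06-2X/def2-TZVP//B3LYP-D3(BJ)/def2-SVP in the gas phase.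

The motion over the top carries a single imaginary frequency of 750i cm-1. The path runs in one stage.

Next, the new bond C7-C2. The optimised geometry has C7-C2 at 1.88 Å at the transition state. The forecast of 2.10 Å for C7-C2 came out 0.22 Å too long. The structure then has C7-C2 at 1.50 Å at the product end of the path.

Now C8-C2, one of the two bonds that break. The structures show C8-C2 at 1.50 Å at the reactant end of the path and then C8-C2 at 2.04 Å at the transition state. The forecast of 1.95 Å for C8-C2 came out 0.09 Å too short, which counts as a hit. For the other breaking bond the geometry has C8-C7 at 1.54 Å at the reactant end of the path and then C8-C7 at 1.46 Å at the transition state.

Lengths are one measure, and bond orders are another. For these figures, the charges are IAO charges and the bond orders are of Wiberg's kind, in the IAO basis, at B3LYP-D3(BJ)/def2-SVP. The structure carries C7-C2 with a bond order of 0.47 at the transition state, C8-C2 with a bond order of 0.34 and C8-C7 with a bond order of 1.00. The oxygen end of the carbonyl has C8-O6 with a bond order of 2.10.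

How far has each bond come? C7-C2 stands at 45% of its change in bond order, and C8-C2 stands at 67% of its change in bond order. C8-C7 stands at -6% of its change in bond order.

Which bonds carry the motion over the top? C7-C2 makes up 55% of the stretching of the three forming and breaking bonds in the imaginary mode, and C8-C2 makes up 38% of the stretching of the three forming and breaking bonds in the imaginary mode. C8-C7 makes up 7% of the stretching of the three forming and breaking bonds in the imaginary mode.

The three forming and breaking bonds have made 35% of their change in bond order on average at the transition state. As to the position along the path, the blind forecast that the transition state would be central does not hold: the saddle point is early.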